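Notes on this one, starting from what sits on the reacting atoms as drawn: `C/[CH:6]=[CH:2]/[CH:5]=[CH2:1].CO/[CH:9]=[CH:3]/C#N>>CO[C@@H:9]1[C@@H:6](C)[CH:2]=[CH:5][CH2:1][C@H:3]1C#N`. The step drawn here, read from left to right, is a Diels-Alder reaction. The diene's chain runs C1, C5, C2, C6. C1 is a methylene end with no substituent. C6 is the other end, and it carries a methyl group and one hydrogen. The inner carbons C5 and C2 carry one hydrogen each and no other group. As drawn, the double bonds are C1-C5 and C2-C6, with the single bond C5-C2 between them, and the methyl group on C6 stands trans to C5 across the C2-C6 double bond. The second molecule has one carbon-carbon double bond, C3-C9. C9 carries a methoxy group, attached through its oxygen, and C3 carries a cyano group. Each of these two carbons also has one hydrogen, and the two groups stand trans across C3-C9. The methylene end C1 meets the cyano-bearing C3, and C1-C3 forms. The methyl-bearing end C6 meets the methoxy-bearing C9, and C6-C9 forms. In the same step C1-C5, C2-C6 and C3-C9 each drop to a single bond, and C5-C2 rises to a double bond. At the saddle point the reacting atoms form a ring of six atoms, and the shape is endo. The product `CO[C@H:9]1[C@H:3](C#N)[CH2:1][CH:5]=[CH:2][C@@H:6]1C` has a new six-membered carbon ring. The methyl, methoxy and cyano groups stand on three neighbouring ring carbons, C6, C9 and C3, each drawn with a defined configuration. Gas phase, electronic energies, barriers from the separated molecules; the geometries come from B3LYP-D3(BJ)/def2-SVP. 26.2 kcal/mol at M06-2X/def2-TZVP, 27.0 kcal/mol at ωB97M-V/def2-TZVP: this step's barrier moves by +0.8 kcal/mol between the two. Eight of ten of the 3,831 steps of its class computed alike show a move between -0.2 kcal/mol and +1.2 kcal/mol, with a median of +0.7 kcal/mol: this step lies inside that span. Add the class's median to a barrier at M06-2X/def2-TZVP: in eight of ten or more of these steps the sum lay within 0.9 kcal/mol of the barrier at ωB97M-V/def2-TZVP; on a next step of the class allow for as much. For this step the sum is 26.9 kcal/mol and the barrier at ωB97M-V/def2-TZVP 27.0 kcal/mol: 0.1 kcal/mol apart, within the allowance.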